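How does the carbon monoxide leave this ring, and how high is the climb?

Take the step as drawn, `CCC[C:3]1=[C:6](C(F)(F)F)[C@H:5]2CC[C@@H:4]1[C:7]2=[O:2]>>CCC[C:3]1=[CH:4]CC[CH:5]=[C:6]1C(F)(F)F.[C-:7]#[O+:2]`: the bonds that have to break are C5-C7 and C4-C7. The step drawn here, read from left to right, is a cheletropic loss of carbon monoxide from a cyclic ketone to a diene.

Read the left side atom by atom. C7 carries O2 and bridges C4 and C5. C4 is bonded to C3, which bears the propyl chain; C5 is bonded to C6, which bears the trifluoromethyl group. No bond forms between atoms that start apart. The ring instead shifts its double bonds: C6-C3 drops to a single bond, while C3-C4 and C5-C6 each rise to a double bond; in the departing carbon monoxide, C7-O2 rises to a triple bond.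

The two sides of the bridge carry unlike neighbours, and that opens the questions. Do C5-C7 and C4-C7 stretch by the same amount on the way to the saddle point? How far along is each there, and where does that point lie between ketone and diene?

Start from the reactant, which has a C5-C7 distance of 1.55 Å at the reactant end of the path and a C4-C7 distance of 1.55 Å. The saddle point shows lengths of 2.07 Å for C5-C7 and 2.14 Å for C4-C7 at the transition state. By bond order is meant the Wiberg bond order in the IAO basis, by charge the IAO charge, at B3LYP-D3(BJ)/def2-SVP. On that count, the bond order of C5-C7 at the transition state, 0.41, and that of C4-C7, 0.37, are about the same. C5-C7 stands at 55% of its change in bond order at the transition state, and C4-C7 stands at 59% of its change in bond order. C4-C7 and C5-C7 are about equally far along at the transition state, with a synchronicity of 0.96 at the transition state.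

Around the ring, the same structure carries a C3-C4 bond order of 1.38 at the transition state, a C5-C6 bond order of 1.35 and a C6-C3 bond order of 1.34. This is a central transition state, and the path runs in one stage.

Now the energy: how high is the saddle point, and where does the step end? For these numbers, unless the sentence names something else, read every energy as free energy (harmonic, 1 atm) at PBE0-D3(BJ)/def2-TZVP on geometries from B3LYP-D3(BJ)/def2-SVP in the gas phase and every barrier as measured from the reactant at its lowest located minimum. The calculation gives a 37.0 kcal/mol barrier at PBE0-D3(BJ)/def2-TZVP//B3LYP-D3(BJ)/def2-SVP in the gas phase, in free energy (harmonic, 1 atm), above the reactant at its lowest located minimum. The step closes with a 4.3 kcal/mol reaction energy at PBE0-D3(BJ)/def2-TZVP//B3LYP-D3(BJ)/def2-SVP in the gas phase, in free energy (harmonic, 1 atm), between the separate, relaxed molecules of the two sides. For steps of this kind the more reliable ωB97M-V/def2-TZVP puts the reaction energy about 10 kcal/mol lower than PBE0-D3(BJ)/def2-TZVP does, which would make it about -6 kcal/mol in free energy for this step. In free energy the step is therefore downhill, not uphill.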